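The bonds to be made and broken can be read off the labels in `O=[C:1]1[CH:2]=[C:6](Cl)[C@@H:8]1C1OCCO1>>O=[C:1]=[CH:2]/[C:6](Cl)=[CH:8]\C1OCCO1`. C1-C8 breaks. No new bond joins two atoms that were unbonded on the left. The remaining changes are changes of order among bonds already present: C1-C2 rises to a double bond, C6-C8 rises to a double bond, and C2-C6 drops to a single bond.

As drawn, from left to right, this step is an electrocyclic ring opening of a cyclobutenone to a vinylketene.

What is the molecule on the left? It is `O=C1C=C(Cl)[C@@H]1C1OCCO1`, and it holds a four-membered carbon ring. With the labels it reads `O=[C:1]1[CH:2]=[C:6](Cl)[C@@H:8]1C1OCCO1`. Going round that ring, C1 carries the carbonyl oxygen, C2 carries one hydrogen and is double-bonded to C6, C6 carries the chlorine, and C8 is bonded to both C6 and C1. C8 is the one saturated atom of the ring, and it is drawn with a defined configuration.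

What sits on the reacting atoms? The chlorine stands directly on C6, which has C2 and C8 as its neighbours in the ring. C8 bears one hydrogen and a cyclic acetal group. That group is a five-membered ring of three carbons and two oxygens, attached through the carbon that stands between the two oxygens. Those two oxygens are bonded to the carbon attached to C8, and neither touches a reacting atom directly.

What is the molecule on the right? It is `O=[C:1]=[CH:2]/[C:6](Cl)=[CH:8]\C1OCCO1`. The four-membered ring is gone, and the acetal ring is the only ring left. C1 and C8 stand at the two ends of an open chain of four carbons, C1, C2, C6 and C8. C1 is bonded to oxygen and to C2 by two double bonds, which makes up the ketene end. C2 keeps its hydrogen and is singly bonded to C6. C6 keeps the chlorine and is double-bonded to C8, and C8 keeps its hydrogen and the acetal group.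

What stays untouched? The carbon-oxygen double bond at C1, the bond from C6 to chlorine and every bond inside the acetal ring appear on both sides. Left and right hold the same atoms, so one molecule goes over into one molecule.

How far has the breaking bond come at the saddle point between these two structures, and where does this step stand among its like?

A bond's progress is the share made of its change in Wiberg bond order from end to end of the path; the energies, electronic, in the gas phase, at B3LYP-D3(BJ)/def2-SVP, count from the minimum at the reactant end of the path. This step's barrier is 24.9 kcal/mol and its reaction energy -1.1 kcal/mol. The saddle point in numbers: C1-C8 2.18 Å (bond order 0.37). There the breaking bond has come 63% of its way; in its class, 632 steps computed alike, the median is 59% and eight of ten lie between 56% and 63%: this step lies at the upper edge of that span. Cut in two at their median reaction energy, -1.5 kcal/mol, these steps part so: the half with the lower reaction energies has its saddle points at a median of 58%, the other half at 60%: in this class the bonds have come less far at the saddle points of the steps with the lower reaction energies; this step is of the half with the higher reaction energies. Beside two other classes computed alike, from the most downhill on, each with its median reaction energy and the median of how far the bonds have come at its saddle points: a 1,3-dipolar cycloaddition of an azide to an alkyne, 145 steps: -66.6 kcal/mol, 22%; a 1,3-dipolar cycloaddition of an azide to an alkene, 434 steps: -21.0 kcal/mol, 35%; this step's class, 632 steps: -1.5 kcal/mol, 59%.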